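Look at the two molecules on the left of the arrow. `[CH:7]#[CH:2]` is the plain alkyne: C7 and C2 are joined by a triple bond, each carries one hydrogen, and no other group stands beside them. `CCC[S:6][OH:5]` has a propyl chain on S6, and next to S6 sits O5, which carries H5. Written out, the reaction is `[CH:7]#[CH:2].CCC[S:6][OH:5]>>CCC[S@:6]([CH:2]=[CH2:7])=[O:5]`.

Two bonds form, C7-H5 and C2-S6, and O5-H5 breaks. H5 leaves O5 for C7, and S6 takes C2. C7-C2 is drawn triple on the left and double on the right, and S6-O5 goes from single to double. As drawn, from left to right, this step is a syn addition of a sulfenic acid to an alkyne over five centres, giving the vinyl sulfoxide.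

Anyone planning this step has two plain questions. How high is the barrier? And how much does that figure differ from one level of theory to another?

The saddle point and the minima on both sides were optimised at B3LYP-D3(BJ)/def2-SVP, in the gas phase. Every other level here is a single point on those same structures. Unless something else is named, an energy here is an electronic energy at B3LYP-D3(BJ)/def2-SVP in the gas phase and a barrier is counted from the separated molecules.

Take the other levels one at a time, beginning with the two whose names open like that of the geometry's own level. For the name with the Pople-style basis set, set against B3LYP-D3(BJ)/def2-SVP, B3LYP/6-31G(d)//B3LYP-D3(BJ)/def2-SVP raises the barrier, counted from the separated molecules, by 4.3 kcal/mol (this shift includes the effect of dropping the dispersion correction); both barriers are in electronic energy in the gas phase. Next in line, set against B3LYP-D3(BJ)/def2-SVP, B3LYP-D3(BJ)/def2-TZVP//B3LYP-D3(BJ)/def2-SVP raises the barrier, counted from the separated molecules, by 1.3 kcal/mol; both barriers are in electronic energy in the gas phase. Turning to a new name, set against B3LYP-D3(BJ)/def2-SVP, M06-2X/6-311+G(d,p)//B3LYP-D3(BJ)/def2-SVP raises the barrier, counted from the separated molecules, by 8.4 kcal/mol; both barriers are in electronic energy in the gas phase. Two names remain, and they open alike. For the first of them, set against B3LYP-D3(BJ)/def2-SVP, ωB97M-V/def2-TZVP//B3LYP-D3(BJ)/def2-SVP raises the barrier, counted from the separated molecules, by 5.6 kcal/mol; both barriers are in electronic energy in the gas phase. For the second, set against B3LYP-D3(BJ)/def2-SVP, ωB97X-D/def2-TZVP//B3LYP-D3(BJ)/def2-SVP raises the barrier, counted from the separated molecules, by 5.2 kcal/mol; both barriers are in electronic energy in the gas phase.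

What, then, are the barriers themselves, level by level? In the calculation, keeping the structures of the saddle point and of the minima on both sides as B3LYP-D3(BJ)/def2-SVP gave them, the barrier in electronic energy above the separated molecules in the gas phase is 7.7 kcal/mol at B3LYP-D3(BJ)/def2-SVP, 12.0 kcal/mol at B3LYP/6-31G(d), 9.0 kcal/mol at B3LYP-D3(BJ)/def2-TZVP, 16.1 kcal/mol at M06-2X/6-311+G(d,p), 13.3 kcal/mol at ωB97M-V/def2-TZVP and 12.9 kcal/mol at ωB97X-D/def2-TZVP.

One question is left: how much energy separates the two starting molecules from the product `C=C[S@](=O)CCC`? The geometry's own level opens the list, with a reaction energy of -28.3 kcal/mol at B3LYP-D3(BJ)/def2-SVP in the gas phase, in electronic energy, between the separate, relaxed molecules of the two sides. Next stands a reaction energy of -29.9 kcal/mol at B3LYP/6-31G(d)//B3LYP-D3(BJ)/def2-SVP in the gas phase, in electronic energy, between the separate, relaxed molecules of the two sides. Beside it comes a reaction energy of -34.7 kcal/mol at B3LYP-D3(BJ)/def2-TZVP//B3LYP-D3(BJ)/def2-SVP in the gas phase, in electronic energy, between the separate, relaxed molecules of the two sides. Then the calculation has a reaction energy of -21.8 kcal/mol at M06-2X/6-311+G(d,p)//B3LYP-D3(BJ)/def2-SVP in the gas phase, in electronic energy, between the separate, relaxed molecules of the two sides. The next entry is a reaction energy of -32.4 kcal/mol at ωB97M-V/def2-TZVP//B3LYP-D3(BJ)/def2-SVP in the gas phase, in electronic energy, between the separate, relaxed molecules of the two sides. The list closes with a reaction energy of -34.7 kcal/mol at ωB97X-D/def2-TZVP//B3LYP-D3(BJ)/def2-SVP in the gas phase, in electronic energy, between the separate, relaxed molecules of the two sides.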